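Which bonds have to be made and broken, and between which labelled atoms, in the step `[CH2:1]=[S+:2][O-:5].CC(C)(C)C(=O)[CH:8]=[CH2:9]>>CC(C)(C)C(=O)[C@H:8]1[CH2:1][S:2][O:5][CH2:9]1`? The step drawn here, read from left to right, is a 1,3-dipolar cycloaddition of a sulfine (a thiocarbonyl oxide) to an alkene. Two bonds have to be made: C1-C8 and O5-C9. On the breaking side, the double bonds C1-S2 and C8-C9 each drop to a single bond, and no pair of atoms comes apart. The sulfine `[CH2:1]=[S+:2][O-:5]` is a chain of three atoms: C1 is a methylene carbon double-bonded to S2, which carries a formal positive charge and a single bond to O5, which carries a formal negative charge. The alkene `[CH2:9]=[CH:8]C(=O)C(C)(C)C` has a methylene end at C9 and one hydrogen at C8. C8 also bears a ketone carbonyl group, whose carbon holds a tert-butyl group. The product `CC(C)(C)C(=O)[C@@H:8]1[CH2:9][O:5][S:2][CH2:1]1` is a single molecule built on a saturated five-membered ring, in which S2 and O5 are neighbours and the methylene carbons C1 and C9 flank C8. C8 keeps its hydrogen and the ketone group on the ring, and it is a stereocentre, drawn with one definite configuration. The formal charges on S2 and O5 are gone on the product side. All energies are electronic energies in the gas phase; one set of geometries, optimised at B3LYP-D3(BJ)/def2-SVP, serves both levels; reaction energies are differences between the separate, relaxed molecules of the two sides. For this step the calculation gives a reaction energy of -37.3 kcal/mol at B3LYP/def2-SVP and of -43.9 kcal/mol at B3LYP-D3(BJ)/def2-SVP; that is a shift of -6.6 kcal/mol. Over 512 counted steps of this class, the median shift is -9.6 kcal/mol, with eight of ten between -11.6 kcal/mol and -7.4 kcal/mol; among those counted, this step lies over that span. With a further step of this class in hand, the estimate of the reaction energy at B3LYP-D3(BJ)/def2-SVP is the value at B3LYP/def2-SVP less 9.6 kcal/mol, usually to within 2.2 kcal/mol (how far the span above reaches from its median); it is the shift's spread that the margin measures: how near either level comes to the true value is another matter. On this step: -37.3 kcal/mol less 9.6 kcal/mol gives -46.9 kcal/mol; the value computed at B3LYP-D3(BJ)/def2-SVP is -43.9 kcal/mol; the difference, 3.0 kcal/mol, is outside the margin.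

How often such an estimate holds was counted on some computed cases of the class; for further cases it may hold less often.

Oxidised sulfur needs a larger basis than def2-SVP. With the geometries unchanged, a better level, ωB97M-V/def2-TZVP, gives this step a reaction energy of -35.0 kcal/mol.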